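Let me read the drawing first: `N#Cc1cccc(/[C:3]([CH:2]=[CH2:6])=[CH:9]/[CH:5]=[CH:10]\[CH3:7])c1>>N#Cc1cccc([C:3](=[CH:2]/[CH3:6])/[CH:9]=[CH:5]\[CH:10]=[CH2:7])c1`. C3 carries a benzene ring with a cyano group meta to it. C3 also carries the vinyl group, C2 and C6, and C6 is its bare methylene end. From C3 a chain of alternating double and single bonds runs through C9, C5 and C10 to C7. C7 is a methyl group at the other end of the chain, and H7 is one of its hydrogens. On the right, the former H7 stands on C6, and C7 is a methylene end. So H7-C7 breaks and H7-C6 forms. In the same step C7-C10, C5-C9 and C3-C2 rise to double bonds, while C10-C5, C9-C3 and C2-C6 drop to single bonds.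

The step drawn here, read from left to right, is a [1,7]-sigmatropic hydrogen shift.

Now my questions. How high is the barrier of this shift? How many numbers can one saddle point carry? From which point do I count? Where does the step land?

I need a convention before any number. Barriers are counted from the reactant at its lowest located minimum; unless something else is named they are given in electronic energy, in the gas phase, at ωB97M-V/def2-TZVP//B3LYP-D3(BJ)/def2-SVP. I commit to that anchor: the calculation gives a 27.7 kcal/mol barrier in electronic energy above the reactant at its lowest located minimum at ωB97M-V/def2-TZVP//B3LYP-D3(BJ)/def2-SVP in the gas phase.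

Now I walk through the kinds of energy, one at a time. The first term is the vibrational energy a molecule holds even in its lowest state. With that term in, I have a 25.4 kcal/mol barrier in electronic energy with zero-point energy above the reactant at its lowest located minimum at ωB97M-V/def2-TZVP//B3LYP-D3(BJ)/def2-SVP in the gas phase. Going from electronic energy to electronic energy with zero-point energy at B3LYP-D3(BJ)/def2-SVP in the gas phase lowers the barrier, counted from the reactant at its lowest located minimum, by 2.3 kcal/mol.

At my next stop I write down a 24.3 kcal/mol barrier in enthalpy above the reactant at its lowest located minimum at ωB97M-V/def2-TZVP//B3LYP-D3(BJ)/def2-SVP in the gas phase. Going from electronic energy to enthalpy at B3LYP-D3(BJ)/def2-SVP in the gas phase lowers the barrier, counted from the reactant at its lowest located minimum, by 3.4 kcal/mol.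

I now take free energy, and the calculation has a 27.3 kcal/mol barrier in free energy (harmonic, 1 atm) above the reactant at its lowest located minimum at ωB97M-V/def2-TZVP//B3LYP-D3(BJ)/def2-SVP in the gas phase. Going from electronic energy to free energy (harmonic, 1 atm) at B3LYP-D3(BJ)/def2-SVP in the gas phase moves the barrier, counted from the reactant at its lowest located minimum, by 0.4 kcal/mol, which counts as about the same.

Next I change the treatment of the low modes. That version of the free energy comes to a 26.8 kcal/mol barrier in free energy (low modes after Grimme, 1 atm) above the reactant at its lowest located minimum at ωB97M-V/def2-TZVP//B3LYP-D3(BJ)/def2-SVP in the gas phase. Going from electronic energy to free energy (low modes after Grimme, 1 atm) at B3LYP-D3(BJ)/def2-SVP in the gas phase moves the barrier, counted from the reactant at its lowest located minimum, by 0.9 kcal/mol, which counts as about the same.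

The standard state is the last switch. With harmonic modes I note a 27.3 kcal/mol barrier in free energy (harmonic, 1 M) above the reactant at its lowest located minimum at ωB97M-V/def2-TZVP//B3LYP-D3(BJ)/def2-SVP in the gas phase. With the Grimme treatment I note a 26.8 kcal/mol barrier in free energy (low modes after Grimme, 1 M) above the reactant at its lowest located minimum at ωB97M-V/def2-TZVP//B3LYP-D3(BJ)/def2-SVP in the gas phase.

Now the starting point of the count. The minimum at the reactant end of the path is a starting point of its own. I count from it and get a 23.8 kcal/mol barrier in electronic energy above the minimum at the reactant end of the path at ωB97M-V/def2-TZVP//B3LYP-D3(BJ)/def2-SVP in the gas phase.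

Where does the step land? The step has a reaction energy of -0.1 kcal/mol in electronic energy between the minima at the two ends of the path at ωB97M-V/def2-TZVP//B3LYP-D3(BJ)/def2-SVP in the gas phase. The shift shows a reaction energy of -0.4 kcal/mol in electronic energy between the minima at the two ends of the path at B3LYP-D3(BJ)/def2-SVP in the gas phase.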